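Which bonds change along the path of `CO[C:5]([O:7][CH2:9][C:4](c1ccc(C#N)cc1)=[CH2:2])=[S:8]>>CO[C:5](=[O:7])[S:8][CH2:2][C:4](c1ccc(C#N)cc1)=[CH2:9]`, and how high is the barrier?

On the left, C5 carries a methoxy group, a double bond to S8 and a single bond to O7. O7 is joined to the methylene carbon C9, and C9 is joined to C4. C4 bears a benzene ring with a cyano group at the para position, and it is doubly bonded to the terminal methylene carbon C2. On the right, S8 is bonded to C2, O7 is doubly bonded to C5, and C4 is doubly bonded to C9. The benzene ring stays on C4, and the methoxy group stays on C5. As drawn, the S8-C2 bond forms and the O7-C9 bond breaks. C5-O7 rises to a double bond, and C9-C4 rises to a double bond. S8-C5 drops to a single bond, and C4-C2 drops to a single bond. At the transition state, S8, C5, O7, C9, C4 and C2 make a ring of six atoms, a chair in the calculation.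

As drawn, from left to right, this step is a concerted [3,3] rearrangement of an O-allylic thiono compound to the S-allylic thiolo compound.

The forecaster reasoned that a carbon-oxygen double bond replacing a carbon-sulfur double bond would be a strong driving force. The forecaster concluded that the step would run downhill and that the transition state should be early. The forecaster pictured a large, soft sulfur bonding to C2 over a long distance. The forecaster expected S8-C2 to change before O7-C9 along the path. The forecaster expected a path in one stage through a single transition state, with no intermediate. The forecaster guessed a barrier height for a shift with a heavy, polarizable sulfur nucleophile.

For the energies along the path, unless something else is named, an energy here is an electronic energy at B3LYP-D3(BJ)/def2-SVP in the gas phase, and a barrier is counted from the minimum at the reactant end of the path. The bond orders are of Wiberg's kind, in the IAO basis.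

For S8-C2 and O7-C9, at 25% of the stretch of the path in which the bonds change the electronic energy at B3LYP-D3(BJ)/def2-SVP in the gas phase is 23.5 kcal/mol above the minimum at the reactant end of the path, with S8-C2 at 2.63 Å (bond order 0.17), O7-C9 at 1.69 Å (0.67).

Where does the transition state lie? The transition state lies at 39% of the stretch of the path in which the bonds change. The blind forecast that the transition state would be early does not hold: judged by how far the bond changes have come at the transition state, 42% on average (under 40% early, over 60% late), the transition state is central; the per cent of the stretch says where it lies on the way, which is another measure.

Now the two drawn bonds, each on its own. S8-C2 is half changed at 52% of the stretch of the path in which the bonds change, and O7-C9 is half changed at 38% of that stretch. On the sequence of these two bonds, the blind forecast that S8-C2 would change before O7-C9 along the path has the numbers leaning against it: they put O7-C9 ahead, though not by enough on every measure for a firm call. The forecast that the path would run in one stage holds: along the path the bonds change in one stage.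

Returning to S8-C2 and O7-C9, at 75% of the stretch of the path in which the bonds change the electronic energy at B3LYP-D3(BJ)/def2-SVP in the gas phase is 15.9 kcal/mol above the minimum at the reactant end of the path, with S8-C2 at 2.22 Å (bond order 0.74), O7-C9 at 2.25 Å (0.09).

The point at 75% of that stretch is not the path's end: its energy stands 26.1 kcal/mol above the minimum at the product end of the path. The step has a -10.2 kcal/mol reaction energy in electronic energy between the minima at the two ends of the path at B3LYP-D3(BJ)/def2-SVP in the gas phase.

How high is the barrier? The calculation gives a barrier in electronic energy above the minimum at the reactant end of the path at ωB97M-V/def2-TZVP//B3LYP-D3(BJ)/def2-SVP in the gas phase that comes to 31.5 kcal/mol. The path itself has a barrier in electronic energy above the minimum at the reactant end of the path at B3LYP-D3(BJ)/def2-SVP in the gas phase that comes to 26.4 kcal/mol. The blind forecast of 26.0 kcal/mol for the barrier in electronic energy above the minimum at the reactant end of the path at B3LYP-D3(BJ)/def2-SVP in the gas phase came out 0.4 kcal/mol too low, which counts as a hit.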